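`[CH-:5]=[NH2+:2].[H]/N=C(\N)[CH:8]([O:6]C)[NH2:4]`

The forecaster pictured C5 as a nucleophilic carbon with a lone pair steadied by N2. I start there and read the drawing for myself. Partner A is `[CH-:5]=[NH2+:2]`, which bears N2 and C5, and partner B is `[H]/N=C(\N)[CH:8]([NH2:4])[O:6]C`, which bears H4, N4, O6 and C8. C8 carries O6 of the methoxy group, N4 and a carbon that bears two further nitrogens. H4 is bonded to N4. Two bonds form, C5-H4 and C5-O6. Two bonds break, H4-N4 and O6-C8. C8-N4 rises to a double bond. C5-N2 drops to a single bond. Nothing leaves the pair: H4 moves from N4 to C5, and O6 moves with its methyl group from C8 to C5. At the transition state C5, H4, N4, C8 and O6 form a ring of five atoms. The bond C5-N2 lies outside it.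

That is the drawing. Now the forecast, before I look at any number.

The forecaster expected a large driving force. It reasoned that the new bonds at C5 and a conjugated product would pay for the step. It concluded that the transition state would be early. Forming bonds should stand long at that point. Breaking bonds should stay close to their starting lengths. The forecaster reasoned that C5 would be a good acceptor of hydrogen. It guessed a value for C5-H4 on that ground. The forecaster pictured O6 being pushed off C8 by the lone pair on N4. It guessed that O6-C8 would have lengthened only in part. The forecaster thought the cyclic arrangement and the nitrogen on C5 would keep the barrier from vanishing. It expected the push from N4 and the pull of C5 to ease the climb.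

Now I go to the calculation, one item at a time.

I begin with the saddle point. The calculation locates it with a single imaginary frequency of 1280i cm-1. What moves in that mode? Of the stretching of the four forming and breaking bonds in the imaginary mode, C5-H4 makes up 50%. Of the stretching of the four forming and breaking bonds in the imaginary mode, H4-N4 makes up 50%. The heavy atoms are my next question. Of the stretching of the four forming and breaking bonds in the imaginary mode, C5-O6 makes up 0%, and of the stretching of the four forming and breaking bonds in the imaginary mode, O6-C8 makes up 1%.

I take the hydrogen now. The optimised structure has a C5-H4 distance of 1.39 Å at the transition state. The forecast of 1.45 Å for C5-H4 came out 0.06 Å too long, which counts as a hit. On the other side of H4, the path opens with an H4-N4 distance of 1.03 Å at the reactant end of the path, and the saddle point shows an H4-N4 distance of 1.29 Å at the transition state.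

Now the oxygen. The calculation has an O6-C8 distance of 1.45 Å at the reactant end of the path, and then an O6-C8 distance of 1.72 Å at the transition state. The forecast of 1.95 Å for O6-C8 came out 0.23 Å too long. The new bond to O6 comes in with a C5-O6 distance of 2.07 Å.

Next, bond orders. The bond orders are of Wiberg's kind, in the IAO basis, at B3LYP-D3(BJ)/def2-SVP. The two bonds that change order stand with a C5-N2 bond order of 1.51 at the transition state and a C8-N4 bond order of 1.38. I want the progress of the other four. C5-H4 stands at 47% of its change in bond order, and H4-N4 stands at 48% of its change in bond order. At the transition state, H4-N4 and C5-H4 are about equally far along, and along the path H4-N4 and C5-H4 change together. For the two bonds at O6, C5-O6 stands at 34% of its change in bond order at the transition state, and O6-C8 stands at 37% of its change in bond order. Along the path the bonds change in one stage. On average the four forming and breaking bonds stand at 42% of their change in bond order at the transition state. The blind forecast that the transition state would be early does not hold: this is a central transition state.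

The frontier orbitals are my next stop. Partner A has the HOMO of partner A at -5.4 eV at B3LYP-D3(BJ)/def2-SVP and the LUMO of partner A at -0.3 eV at B3LYP-D3(BJ)/def2-SVP. Partner B has the HOMO of partner B at -6.4 eV at B3LYP-D3(BJ)/def2-SVP and the LUMO of partner B at 0.7 eV at B3LYP-D3(BJ)/def2-SVP. The gap from the HOMO of partner A to the LUMO of partner B at B3LYP-D3(BJ)/def2-SVP, 6.1 eV, and the gap from the HOMO of partner B to the LUMO of partner A at B3LYP-D3(BJ)/def2-SVP, 6.1 eV, are about the same.

Now the energies, and I fix the convention for them. Unless something else is named, an energy here is an electronic energy at ωB97M-V/def2-TZVP on geometries from B3LYP-D3(BJ)/def2-SVP in the gas phase, and a barrier is counted from the complex of the two partners. I ask what each partner pays to take its shape at the saddle point. The electronic distortion energy of partner A at B3LYP-D3(BJ)/def2-SVP in the gas phase, 3.0 kcal/mol, is smaller than that of partner B, 43.1 kcal/mol. Set against those stands an electronic interaction energy of -30.8 kcal/mol between the two distorted partners at the transition state at B3LYP-D3(BJ)/def2-SVP in the gas phase. For the whole step the calculation has a reaction energy of -41.9 kcal/mol in electronic energy between the minima at the two ends of the path at ωB97M-V/def2-TZVP//B3LYP-D3(BJ)/def2-SVP in the gas phase.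

One item remains, the height of the saddle point itself. The barrier in electronic energy above the complex of the two partners in the gas phase, always with the saddle point and the minima on both sides as optimised at B3LYP-D3(BJ)/def2-SVP, comes to 18.3 kcal/mol at B3LYP-D3(BJ)/def2-SVP, 25.9 kcal/mol at M06-2X/def2-TZVP and 25.1 kcal/mol at ωB97M-V/def2-TZVP. The blind forecast of 18.0 kcal/mol for the barrier in electronic energy above the complex of the two partners at ωB97M-V/def2-TZVP//B3LYP-D3(BJ)/def2-SVP in the gas phase came out 7.1 kcal/mol too low.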